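Which bonds have to be made and which broken in `C[c:5]1[n:3][n:4][n:7](-c2ccc(-c3cccc(F)c3)cc2)[n:1]1>>C[C:5]#[N+:1][N-:7]c1ccc(-c2cccc(F)c2)cc1.[N:3]#[N:4]`? Read the labels on both sides and you find that nothing has to be made: no two atoms that stand apart in the reactant are joined by a new bond. Two bonds have to be broken, C5-N3 and N7-N4. Both belong to the five-membered ring, so the ring opens.

Now walk around that ring as it is drawn. It has five atoms, C5, N3, N4, N7 and N1: one carbon and four nitrogens. C5 carries the methyl group. N7 carries the aryl group, a benzene ring with a second ring at its para position, and that second ring has a fluorine atom meta to the link between them. N1 stands between N7 and C5, and N3 and N4 are neighbours on the other side.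

What happens to those two neighbours? Cut C5-N3 and N7-N4 and you have taken N3 and N4 out of the ring as a pair, still bonded to each other. They leave as molecular nitrogen, and N3-N4 gains triple-bond character.

And what stays behind? Three ring atoms remain in an open chain, C5, N1 and N7, with the methyl group at one end and the aryl group at the other. The product as drawn has a triple bond between C5 and N1, so C5-N1 gains triple-bond character as well. Look at the formal charges too. The reactant as drawn has none, while the chain as drawn has a formal plus on N1 and a formal minus on N7, and these two cancel. The methyl group and both rings of the aryl group keep every bond as drawn.

What does it cost to take this ring apart? No structure was relaxed in a solvent: each number there rests on single points at the gas-phase geometries and is set against the gas phase; energies are electronic, at B3LYP-D3(BJ)/def2-SVP, the barrier counted from the minimum at the reactant end of the path; 0.5 kcal/mol or less counts as about the same. The calculation finds a barrier of 38.7 kcal/mol in the gas phase for this loss of nitrogen. For acetonitrile, the conductor-like model raises the barrier by 0.9 kcal/mol; SMD raises it by 1.6 kcal/mol. For toluene, the conductor-like model raises the barrier by 0.6 kcal/mol; SMD raises it by 1.3 kcal/mol. Between the two solvents in the conductor-like model the barrier differs by 0.3 kcal/mol, which counts as about the same. By charge is meant the IAO charge. The labelled atoms are the ring carbon C5 and the four ring nitrogens N1, N3, N4 and N7, and at them C5-N3 and N7-N4 break and C5-N1 and N3-N4 gain triple-bond character. The labelled atoms bear 0.49 e less charge, whatever its sign, at the transition state than at the reactant end of the path. Take 100 steps computed alike whose labelled atoms bear over 0.10 e less charge, signs aside, at the transition state: acetonitrile in the conductor-like model lowers the barrier in 31 of them, leaves it about the same in 35 and raises it in 34; this step is among the 34 with the higher barrier; in SMD acetonitrile raises this step's barrier.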